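`[H]/N=C1/C/[C:8](=N/[H])[O:5][CH:2]1C`

The bonds to make and break run among the named atoms C8, H2, C2 and O5 of this reaction: `[H]/N=C1/C/[C:8](=N/[H])[O:5][CH:2]1C>>[H]/N=C(/C/[CH:8]=N/[H])[C:2](C)=[O:5]`. A class here gathers steps in which the same bonds change; in this step a carbon-hydrogen bond forms, a carbon-hydrogen bond breaks, a carbon-oxygen bond breaks and a carbon-oxygen single bond becomes a double bond; its fellow members are steps that start from one molecule, from two public data sets, recomputed here. In the steps of one class the same bonds change and the same ones share an atom; the members have at most 9 non-hydrogen atoms. What is the reactant? It is a five-membered ring: C2, O5, C8, a methylene carbon and an imine carbon that closes back to C2. That imine carbon and C8 each hold a nitrogen by a double bond, and each such nitrogen carries one hydrogen. What sits at C8? C8 has the methylene carbon, O5 and its imine nitrogen, and no hydrogen. And at C2? C2 holds a methyl group, H2, O5 and the other imine carbon. O5 bridges C2 and C8. Now take the changes. C2-H2 breaks and C8-H2 forms. C8-O5 breaks, and that opens the ring. C2-O5 rises to a double bond. What shape do the reacting atoms take at the saddle point? C8, H2, C2 and O5 form a ring of four atoms. What is new in the product, `[H]/N=C(/C/[CH:8]=N/[H])[C:2](C)=[O:5]`? It is an open chain, with a ketone group at C2, O5 as its oxygen, and at C8 a hydrogen, H2, on the imine carbon. In this class one molecule passes through the saddle point; level, geometries and harmonic frequencies: B3LYP-D3(BJ)/def2-SVP; an ideal gas, 298.15 K, 1 atm; barriers count from the minimum at the reactant end of the path. Three terms lead from the electronic barrier to the free energy of activation: zero-point energy, thermal enthalpy, and minus the temperature times the entropy, each as a change. This step has an electronic barrier of 86.0 kcal/mol; in free energy it stands at 80.3 kcal/mol: a correction of -5.7 kcal/mol. One molecule keeps its translation and nearly all its rotation: the entropy term alone comes to -0.2 kcal/mol. Over 63 counted steps of the class: a median correction of -4.1 kcal/mol, -5.7 kcal/mol to -2.8 kcal/mol for four in five; this step's correction lies at the lower end of that range. The rule to carry over: electronic barrier less 4.1 kcal/mol gives the barrier in free energy, within 1.6 kcal/mol for at least four in five counted steps. Tried on this step: 86.0 kcal/mol with 4.1 kcal/mol taken off comes to 81.9 kcal/mol; the calculation gives 80.3 kcal/mol: 1.6 kcal/mol off, inside the margin.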